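`C1N(C([C@H]2[C@H:5](O[C@@H]1O2)[C:6](=[O:2])[N:3]1[CH2:1]CCC[CH2:4]1)=O)Cc1ccccc1`

Start with the neighbours of the moving bond. The amide nitrogen N3 sits in a piperidine ring, and C1 and C4 are the ring carbons bonded to it. The amide carbon C6 carries O2 and is bonded to C5, a carbon of a five-membered dioxolane ring. C5 also carries one hydrogen and a ring oxygen. The dioxolane shares a carbon, an oxygen and a second carbon with a six-membered lactam, whose nitrogen carries a benzyl group. Here is the whole thing: `C1N(C([C@H]2[C@H:5](O[C@@H]1O2)[C:6](=[O:2])[N:3]1[CH2:1]CCC[CH2:4]1)=O)Cc1ccccc1`

What happens here is a turn about the bond from carbon to nitrogen of a tertiary amide. The piperidine ring turns as one unit about C6-N3, while O2 and C5 stay on the carbon end, and the drawing comes back unchanged. OrbMol v2 (a neural network potential) produced both geometries and energies.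

Questions before reading anything off. Which ring carbon keeps company with O2 at each end of the turn? Where do C1 and C4 sit when the turn is halfway done? Does the nitrogen stay flat on the way over, or does it fold? What happens to C6-N3 itself, and do the other bonds at C6 go along with it? What does the passage cost, and do the ends differ?

On to the answers, shape first. The side of O2 is held by C4 at the outset and by C1 at the finish. The torsion angle O2-C6-N3-C1 is about -170° at the outset, 53° at the top and about -5° at the finish, and the torsion O2-C6-N3-C4 goes from about -10° at the outset to -71° at the top and to about -170° at the finish. At the top C4 and C1 straddle the carbonyl plane and lean toward O2. The sum of the three bond angles at N3 moves from 358° through about 335° at the top to 358°. C6-N3 is 1.35 Å at the outset, 1.43 Å at the top and 1.35 Å at the finish. At the outset C6-C5 is 1.54 Å, at the top 1.52 Å, at the finish 1.54 Å, and at the top C6-O2 stands at 1.20 Å; it is 1.22 Å at the outset and 1.22 Å at the finish.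

Now the energies. The zero is the starting form, with gas-phase electronic energy. Getting over the top costs a 17.6 kcal/mol barrier. The barrier belongs to a single initial conformer. The end minus the start is 0.6 kcal/mol, too little to call one the lower. Just one of the two paths over the top was computed. One last note on where all these numbers come from, for when I reread this page. OrbMol v2 was built to copy ωB97M-V in def2-TZVPD.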